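One group is swapped and nothing else: the trifluoroacetyl group of `CC1(C)OC=C1C(=O)C(F)(F)F` gives way to the cyano group of `CC1(C)OC=C1C#N`. Both molecules are four-membered rings holding one oxygen, with two methyl groups on one ring carbon and a double bond between the other two. The trifluoroacetyl case, drawn with its reacting atoms, runs `C[C:5]1(C)[O:7][CH:6]=[C:8]1C(=O)C(F)(F)F>>C[C:5](C)=[C:8](C(=O)C(F)(F)F)[CH:6]=[O:7]`, and the cyano case runs `C[C:5]1(C)[O:7][CH:6]=[C:8]1C#N>>C[C:5](C)=[C:8](C#N)[CH:6]=[O:7]`. O7-C5 breaks and the ring opens. O7-C6 rises to a double bond, C8-C5 rises to a double bond, and C6-C8 drops to a single bond.

The changed group stands on C8. C8 has no bond drawn as breaking, and it sits right next to C5, the carbon that parts from O7.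

A chemist looking at the two drawings has some plain questions. How high is the barrier to opening each ring? How long has O7-C5 grown by the time each molecule reaches its transition state? Where on the path does each transition state stand, and where does each step end?

Start with the barrier. Energies are given in electronic energy at ωB97M-V/def2-TZVP//B3LYP-D3(BJ)/def2-SVP in the gas phase, unless something else is named, and a barrier is counted from the reactant at its lowest located minimum. For the ring opening, from the trifluoroacetyl member to the cyano member the barrier in electronic energy above the reactant at its lowest located minimum at ωB97M-V/def2-TZVP//B3LYP-D3(BJ)/def2-SVP in the gas phase goes up by 2.9 kcal/mol, from 22.4 kcal/mol to 25.3 kcal/mol.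

Now the two transition states, side by side, beginning with the one bond that breaks. In the optimised structures, O7-C5 at the transition state of the cyano member, 2.10 Å, is shorter than that bond at the transition state of the trifluoroacetyl member, 2.14 Å. The next thing to ask is where each transition state stands along the path. By bond order is meant the Wiberg bond order in the IAO basis, at B3LYP-D3(BJ)/def2-SVP. On position, the transition state of the trifluoroacetyl member is late, while the transition state of the cyano member is central.

Then the end of the step. Both products keep the two methyl groups on C5, now joined by a double bond to C8, and C8 carries the changed group beside the new aldehyde group. For these open-chain products, the reaction energy in electronic energy between the reactant and the product, each at its lowest located minimum at ωB97M-V/def2-TZVP//B3LYP-D3(BJ)/def2-SVP in the gas phase for the cyano member, -19.4 kcal/mol, is lower than that for the trifluoroacetyl member, -10.4 kcal/mol.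

For the calculation that produced the geometries, the barrier in electronic energy above the reactant at its lowest located minimum at B3LYP-D3(BJ)/def2-SVP in the gas phase for the trifluoroacetyl member, 18.9 kcal/mol, is lower than that for the cyano member, 22.4 kcal/mol.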